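The question is how high the barrier of the step `C/[CH:1]=[CH:7]/[CH:6]=[O:8].C[C:5](C)=[CH:2]c1ccco1>>C[C@@H:1]1[CH:7]=[CH:6][O:8][C@H:2](c2ccco2)[C:5]1(C)C` comes out at each level of theory applied to one set of geometries, and how far those numbers differ.

In `C/[CH:1]=[CH:7]/[CH:6]=[O:8]` the chain starts at C1, which carries a methyl group and a hydrogen. A double bond joins C1 to C7, a single bond joins C7 to C6, and a carbonyl double bond joins C6 to O8. In `C[C:5](C)=[CH:2]c1ccco1` the atom C5 carries two methyl groups, and its double-bond partner C2 carries a furan ring and a hydrogen. Two bonds form: C1-C5 and O8-C2. Each of C1-C7, C6-O8 and C5-C2 drops to a single bond, and C7-C6 rises to a double bond. In the drawn product, C1, C7, C6, O8, C2 and C5 make up a ring of six atoms, with the methyl group on C1, the two methyl groups on C5 and the furan ring on C2, next to the ring oxygen.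

As drawn, from left to right, this step is a hetero-Diels-Alder reaction of a heterodiene with an alkene.

The saddle point of this step and the minima on both sides were optimised at B3LYP-D3(BJ)/def2-SVP, and every other level is a single point on those geometries. At the saddle point the reacting atoms form a ring of six atoms, and the transition state is endo. The level is B3LYP-D3(BJ)/def2-SVP in the gas phase, the energies are given in electronic energy and a barrier is counted from the separated molecules, unless something else is named.

How high is the barrier? What happens to the number when the basis set alone changes, and what happens when the functional changes with it?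

Two of the other levels change the basis set alone. From B3LYP-D3(BJ)/def2-SVP to B3LYP-D3(BJ)/6-31G(d)//B3LYP-D3(BJ)/def2-SVP the barrier, counted from the separated molecules, moves by 0.1 kcal/mol: the two values count as about the same; both barriers are in electronic energy in the gas phase. From B3LYP-D3(BJ)/def2-SVP to B3LYP-D3(BJ)/def2-TZVP//B3LYP-D3(BJ)/def2-SVP the barrier, counted from the separated molecules, rises by 4.8 kcal/mol; both barriers are in electronic energy in the gas phase. The remaining two change the functional and the basis set. From B3LYP-D3(BJ)/def2-SVP to PBE0-D3(BJ)/def2-TZVP//B3LYP-D3(BJ)/def2-SVP the barrier, counted from the separated molecules, rises by 2.3 kcal/mol; both barriers are in electronic energy in the gas phase. From B3LYP-D3(BJ)/def2-SVP to M06-2X/6-311+G(d,p)//B3LYP-D3(BJ)/def2-SVP the barrier, counted from the separated molecules, rises by 4.7 kcal/mol; both barriers are in electronic energy in the gas phase.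

That leaves the barriers themselves, level by level. The step starts from a 23.8 kcal/mol barrier above the separated molecules, in electronic energy at B3LYP-D3(BJ)/def2-SVP in the gas phase. The series continues with a 23.7 kcal/mol barrier above the separated molecules, in electronic energy at B3LYP-D3(BJ)/6-31G(d)//B3LYP-D3(BJ)/def2-SVP in the gas phase. The third entry is a 28.6 kcal/mol barrier above the separated molecules, in electronic energy at B3LYP-D3(BJ)/def2-TZVP//B3LYP-D3(BJ)/def2-SVP in the gas phase. The fourth entry is a 26.1 kcal/mol barrier above the separated molecules, in electronic energy at PBE0-D3(BJ)/def2-TZVP//B3LYP-D3(BJ)/def2-SVP in the gas phase. The series closes with a 28.5 kcal/mol barrier above the separated molecules, in electronic energy at M06-2X/6-311+G(d,p)//B3LYP-D3(BJ)/def2-SVP in the gas phase.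

What separates the drawn product from the two starting molecules, taken in the same order of levels? The calculation gives a -19.9 kcal/mol reaction energy between the separate, relaxed molecules of the two sides, in electronic energy at B3LYP-D3(BJ)/def2-SVP in the gas phase. The second entry is a -19.0 kcal/mol reaction energy between the separate, relaxed molecules of the two sides, in electronic energy at B3LYP-D3(BJ)/6-31G(d)//B3LYP-D3(BJ)/def2-SVP in the gas phase. Then stands a -12.4 kcal/mol reaction energy between the separate, relaxed molecules of the two sides, in electronic energy at B3LYP-D3(BJ)/def2-TZVP//B3LYP-D3(BJ)/def2-SVP in the gas phase. The fourth entry is a -22.7 kcal/mol reaction energy between the separate, relaxed molecules of the two sides, in electronic energy at PBE0-D3(BJ)/def2-TZVP//B3LYP-D3(BJ)/def2-SVP in the gas phase. The last entry is a -25.2 kcal/mol reaction energy between the separate, relaxed molecules of the two sides, in electronic energy at M06-2X/6-311+G(d,p)//B3LYP-D3(BJ)/def2-SVP in the gas phase.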